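I start with the drawing: `N#C[c:3]1[cH:6][cH:7]o[cH:4]1.CO/[CH:8]=[CH:2]/C#N>>CO[C@H:8]1[C@@H:4]2O[C@@H:7]([CH:6]=[C:3]2C#N)[C@@H:2]1C#N`. On the five-membered ring, C4 and C7 are the two carbons bonded to oxygen. C3 carries a cyano group and is bonded to C4. C6 and C7 carry only hydrogen. On the open-chain partner, C8 carries a methoxy group and C2 carries a cyano group.

I read the changes from the two sides. C7-C2 forms. C4-C8 forms. C2-C8, C3-C4 and C6-C7 drop to single bonds. C6-C3 rises to a double bond. The oxygen now bridges C4 and C7.

As drawn, from left to right, this step is a Diels-Alder reaction.

The saddle point is exo, with the cyano group as the reference, and the reacting atoms form a ring of six atoms there. That saddle point and the minima on both sides were optimised at B3LYP-D3(BJ)/def2-SVP. Every other level is a single point on those structures.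

So I have two questions. How high is the barrier at each level? And how far apart do the levels put it?

I fix the terms now: what follows is electronic energy at B3LYP-D3(BJ)/def2-SVP in the gas phase, with each barrier counted from the separated molecules, wherever nothing else is named. For this step the calculation arrives at a 23.1 kcal/mol barrier above the separated molecules, in electronic energy at B3LYP-D3(BJ)/def2-SVP in the gas phase. I take the first single point and get a 26.9 kcal/mol barrier above the separated molecules, in electronic energy at M06-2X/def2-TZVP//B3LYP-D3(BJ)/def2-SVP in the gas phase. The second single point brings a 25.2 kcal/mol barrier above the separated molecules, in electronic energy at ωB97X-D/def2-SVP//B3LYP-D3(BJ)/def2-SVP in the gas phase.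

Now the two ends of the step. I set the bicycle `CO[C@@H]1[C@@H](C#N)[C@@H]2C=C(C#N)[C@H]1O2` against its two reactants, and the optimising level gives a -1.3 kcal/mol reaction energy between the separate, relaxed molecules of the two sides, in electronic energy at B3LYP-D3(BJ)/def2-SVP in the gas phase. The first single point gives a -2.7 kcal/mol reaction energy between the separate, relaxed molecules of the two sides, in electronic energy at M06-2X/def2-TZVP//B3LYP-D3(BJ)/def2-SVP in the gas phase. The second gives a -6.9 kcal/mol reaction energy between the separate, relaxed molecules of the two sides, in electronic energy at ωB97X-D/def2-SVP//B3LYP-D3(BJ)/def2-SVP in the gas phase.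

Back to the barrier. I measure each single point against the level that found the structures, in the same order. With B3LYP-D3(BJ)/def2-SVP as the reference, M06-2X/def2-TZVP//B3LYP-D3(BJ)/def2-SVP gives a barrier, counted from the separated molecules, that is 3.8 kcal/mol higher, in electronic energy in the gas phase. I do the same for the remaining level: with B3LYP-D3(BJ)/def2-SVP as the reference, ωB97X-D/def2-SVP//B3LYP-D3(BJ)/def2-SVP gives a barrier, counted from the separated molecules, that is 2.1 kcal/mol higher, in electronic energy in the gas phase.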